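How high is the barrier of the step `FC(F)[CH2:8][OH:1].FC(F)[C:5](c1cccc(Cl)c1)=[O:9]>>FC(F)[CH:8]=[O:1].FC(F)[C@H:5](c1cccc(Cl)c1)[OH:9]`, and what does its transition state look like?

The forecaster thought on seeing the structures that H8 should move as a hydride from C8 to C5 in one event with H1 moving as a proton from O1 to O9. The step drawn here, read from left to right, is an uncatalysed transfer of two hydrogens from an alcohol to a carbonyl group. Partner A is `[OH:1][CH2:8]C(F)F`, which bears H1, O1, H8 and C8, and partner B is `[O:9]=[C:5](c1cccc(Cl)c1)C(F)F`, which bears C5 and O9.

C8 bears a difluoromethyl group, H8 and the hydroxyl group that carries H1. C5 is a carbonyl carbon double-bonded to O9, and it bears a second difluoromethyl group and a meta-chlorophenyl ring. As drawn, H8-C5 and H1-O9 form while H8-C8 and O1-H1 break; C8-O1 rises to a double bond and C5-O9 drops to a single bond.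

The forecaster reasoned that pushing a hydride from a neutral carbon onto a neutral carbonyl should be costly with no metal or base to help. The forecaster argued that the difluoromethyl group on C8 should make H8 harder to release and should raise the barrier. It reasoned that the same group on C5 should make the carbonyl carbon more electrophilic and should help the hydride arrive. It argued that the ring should stabilise the ketone through conjugation and that the step should be somewhat uphill. From these opposing pulls the forecaster inferred a value for the barrier.

The forecaster pictured H1 close to midway between O1 and O9. It expected H1 to sit slightly nearer O9 and expected the forming bond to be a bit shorter than the breaking one. The forecaster judged the position central because the two oxygen-hydrogen distances should be about equal.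

Now the answer from the calculation, beginning with the frontier orbitals of the two partners. The gap from the HOMO of partner B to the LUMO of partner A at B3LYP-D3(BJ)/def2-SVP, 8.6 eV, is larger than the gap from the HOMO of partner A to the LUMO of partner B at B3LYP-D3(BJ)/def2-SVP, 5.4 eV.

What follows is electronic energy at ωB97M-V/def2-TZVP on geometries from B3LYP-D3(BJ)/def2-SVP in the gas phase, with each barrier counted from the complex of the two partners, wherever nothing else is named. The overall step carries a 9.2 kcal/mol reaction energy in electronic energy between the minima at the two ends of the path at ωB97M-V/def2-TZVP//B3LYP-D3(BJ)/def2-SVP in the gas phase. Reshaping the two molecules is the next cost to weigh: the electronic distortion energy of partner B at B3LYP-D3(BJ)/def2-SVP in the gas phase, 15.4 kcal/mol, is smaller than that of partner A, 56.8 kcal/mol. Against that cost stands an electronic interaction energy of -49.2 kcal/mol between the two distorted partners at the transition state at B3LYP-D3(BJ)/def2-SVP in the gas phase. The 56.8 kcal/mol of electronic energy to distort partner A, the 15.4 kcal/mol of electronic energy to distort partner B and the electronic interaction energy of -49.2 kcal/mol between them add up to the barrier of 23.0 kcal/mol in electronic energy above the separated molecules at B3LYP-D3(BJ)/def2-SVP in the gas phase. The barrier asked for comes to a 39.4 kcal/mol barrier in electronic energy above the complex of the two partners at ωB97M-V/def2-TZVP//B3LYP-D3(BJ)/def2-SVP in the gas phase. The blind forecast of 45.0 kcal/mol for the barrier in electronic energy above the complex of the two partners at ωB97M-V/def2-TZVP//B3LYP-D3(BJ)/def2-SVP in the gas phase turned out 5.6 kcal/mol too high.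

The geometry of the saddle point is the second part of the answer. Around H1, the optimised structure has H1-O9 at 1.14 Å at the transition state. The forecast of 1.18 Å for H1-O9 turned out 0.04 Å too long, which counts as a hit. On the oxygen that H1 leaves, the same structure has O1-H1 at 1.25 Å. The forecast of 1.24 Å for O1-H1 turned out 0.01 Å too short, which counts as a hit. H8 stands between its two carbons with H8-C8 at 1.33 Å and H8-C5 at 1.36 Å.

How far has the electronic change gone at this point? Bond orders are Wiberg bond orders in the IAO basis and charges are IAO charges, at B3LYP-D3(BJ)/def2-SVP. Charge passes between the molecules: partner A has given up 0.18 e of charge at the transition state, and partner B has taken up 0.18 e of charge at the transition state. For the two bonds at H1, H1-O9 has covered 57% of the way to its product bond order at the transition state, and O1-H1 has covered 56% of the way to its product bond order. For the two bonds at H8, H8-C8 has covered 50% of the way to its product bond order, and H8-C5 has covered 48% of the way to its product bond order. Over the whole set, the four forming and breaking bonds have made 52% of their change in bond order on average, with a synchronicity of 0.95 at the transition state. The blind forecast that the transition state would be central holds: the saddle point is central.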